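We begin at the reactant end of the path, where every bond is still as drawn. Let us put the whole step on the board, with labels on the reacting atoms: `N#Cc1ccc([N:1]=[N+:6]=[N-:9])cc1.N#C[C:7](C#N)=[CH2:2]>>N#Cc1ccc([N:1]2[N:6]=[N:9][CH2:2][C:7]2(C#N)C#N)cc1`. On the left stands the azide `N#Cc1ccc([N:1]=[N+:6]=[N-:9])cc1`. A benzene ring carries a cyano group and, para to it, a chain of three nitrogens: N1 is joined to the ring, N6 in the middle has a formal positive charge, and N9 at the outer end has a formal negative charge. Next to it on the board stands the alkene `N#C[C:7](C#N)=[CH2:2]`. Its double bond joins C7, which carries two cyano groups, to C2, a methylene end. As drawn, from left to right, this step is a 1,3-dipolar cycloaddition of an azide to an alkene.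

Now the product, `N#Cc1ccc([N:1]2[N:6]=[N:9][CH2:2][C:7]2(C#N)C#N)cc1`. It carries a new ring of five atoms. We read that ring atom by atom: N1, N6, N9, C2, C7 and back to N1. Two bonds form, N1-C7 and N9-C2. N1 keeps its bond to the benzene ring, and C7 keeps both cyano groups. N1-N6 drops to a single bond, and C7-C2 drops to a single bond. The formal charges on N6 and N9 are gone from the drawing.

Several things on this board stay open, and we take them in turn along the path. For that we need our terms. The setting, unless another is named: electronic energy, B3LYP-D3(BJ)/def2-SVP, the gas phase, with a barrier measured from the complex of the two partners. By bond order is meant the Wiberg bond order in the IAO basis, by charge the IAO charge.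

Where on the path does the transition state lie? The transition state is reached at 43% of the stretch of the path in which the bonds change. In the calculation the climb to that point comes out as a 19.0 kcal/mol barrier in electronic energy above the complex of the two partners at B3LYP-D3(BJ)/def2-SVP in the gas phase. Beside it stands a 24.2 kcal/mol barrier in electronic energy above the complex of the two partners at ωB97M-V/def2-TZVP//B3LYP-D3(BJ)/def2-SVP in the gas phase.

How far have the two forming bonds come at that saddle point? At the transition state the two forming bonds stand, on average, at 38% of their change in bond order; under 40% counts as early and over 60% as late, so it is early; the per cent of the stretch measures something else, the place on the way.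

Do N1-C7 and N9-C2 change together, or one after the other? Along the path N9-C2 changes before N1-C7. The path has a single stage.

By which place on the path has each of them made half of its change? N9-C2 has made half of its change by 42% of the stretch of the path in which the bonds change, and N1-C7 has made half of its change by 69% of that stretch.

We keep our eyes on N9-C2 and N1-C7: once 49% of the stretch of the path in which the bonds change lies behind, the electronic energy at B3LYP-D3(BJ)/def2-SVP in the gas phase has come to 18.5 kcal/mol above the complex of the two partners; N1-C7 measures 2.26 Å (bond order 0.28), N9-C2 measures 1.79 Å (0.63).

Now to C7, with its two cyano groups, and to N1: once 96% of that stretch lies behind, the energy has come to 0.0 kcal/mol; N1-C7 measures 1.63 Å (bond order 0.82), N9-C2 measures 1.48 Å (0.99).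

At 96% of that stretch the path is not yet at its end: the energy there lies 8.9 kcal/mol above the minimum at the product end of the path. The calculation gives a reaction energy of -8.9 kcal/mol in electronic energy between the minima at the two ends of the path at B3LYP-D3(BJ)/def2-SVP in the gas phase.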